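Let us start with what sits on the reacting atoms. On the board we have four ketenes, `O=[C:7]=[CH:2]F`, `O=[C:7]=[CH:2]Cl`, `O=[C:7]=[CH:2]Br` and `C[CH:2]=[C:7]=O`, which are the fluoro, chloro, bromo and methyl members in that order, and each of them meets the same aldehyde, `C[Si](C)(C)CC[CH:8]=[O:6]`. In every ketene the terminal carbon C2 carries one hydrogen and one further group, and that group is what we vary. The central carbon C7 carries its oxygen and its double bond to C2, and nothing else. On the aldehyde, C8 holds one hydrogen, the oxygen O6 and a chain of two methylene groups that ends in a silicon atom with three methyl groups. That chain stays the same through the series.

Let us write the fluoro member out with its labels: `O=[C:7]=[CH:2]F.C[Si](C)(C)CC[CH:8]=[O:6]>>C[Si](C)(C)CC[C@H:8]1[C@H:2](F)[C:7](=O)[O:6]1`. Two bonds form, C2-C8 and C7-O6. C2-C7 drops to a single bond. C8-O6 drops to a single bond. The product of the fluoro member, `C[Si](C)(C)CC[C@@H:8]1[O:6][C:7](=O)[C@H:2]1F`, holds a four-membered ring of three carbons and one oxygen. Going round that ring we meet C2, C7, O6 and C8, in that order, so C2 ends up bonded to both C7 and C8. The ketene oxygen stays on C7, which leaves the reaction as the carbonyl carbon of a lactone. C8 keeps its hydrogen and its silicon-bearing chain, and it now has C2 as a neighbour. The hydrogen on C2 stays as well, and so does the varying group.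

How do we sort the four? Three members put a halogen atom directly on C2, and one puts a carbon there. In all four the varying group stands on a reacting atom, the carbon that takes up the new bond to C8. That same carbon is bonded to C7, the carbon that takes up O6. The silicon, by contrast, stands two methylene groups away from C8 in every member.

What would one expect from these structures alone? The forecaster reasoned that the ranking would be decided by how the group on C2 tunes the ketene. The forecaster pictured O6 attacking the electrophilic carbon C7, with negative charge building up on C2. The forecaster reasoned that a group able to stabilize that charge would lower the barrier, and that a donor would raise it. It thought that the methyl group would be a weak donor offering no such help. The forecaster argued that all three halogens would withdraw electron density, and that all three halo ketenes would react more easily than the methyl one. It thought that the fluoro group would withdraw most strongly but would also be the strongest pi donor back into the ketene, and that this would offset part of its activation. It reasoned that the chloro and bromo groups would donate much less, and that they would stabilize the charge on C2 better, the bromo group somewhat better than the chloro group. The forecaster expected that the barriers would climb from the bromo member through the chloro and fluoro members to the methyl member.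

From here on, energies are given in electronic energy at ωB97M-V/def2-TZVP//B3LYP-D3(BJ)/def2-SVP in the gas phase, unless something else is named, and a barrier is counted from the separated molecules.

As to the four barriers, the blind forecast that the barriers would rise in the order the bromo member, the chloro member, the fluoro member and the methyl member does not hold: in rising order of the barrier in electronic energy above the separated molecules at ωB97M-V/def2-TZVP//B3LYP-D3(BJ)/def2-SVP in the gas phase: the fluoro member, 10.2 kcal/mol; the chloro member, 16.5 kcal/mol, and the bromo member, 16.6 kcal/mol, about the same; the methyl member, 21.5 kcal/mol. The board now carries a range of 11.3 kcal/mol between the lowest and the highest value of the barrier in electronic energy above the separated molecules at ωB97M-V/def2-TZVP//B3LYP-D3(BJ)/def2-SVP in the gas phase in the series.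

What goes along with these barriers? Let us take one quantity at a time, beginning with the saddle point itself. By bond order is meant the Wiberg bond order in the IAO basis, at B3LYP-D3(BJ)/def2-SVP. The transition state is early in all four members.

We start with the contact between the two carbons. The optimised structures have a C2-C8 distance of 2.47 Å at the transition state of the fluoro member and a C2-C8 distance of 2.41 Å at the transition state of the chloro member. Beside them stand a C2-C8 distance of 2.38 Å at the transition state of the bromo member and a C2-C8 distance of 2.42 Å at the transition state of the methyl member. In bond order, C2-C8 stands at 23% of its change in bond order at the transition state of the fluoro member, and C2-C8 stands at 27% of its change in bond order at the transition state of the chloro member. For the remaining two, C2-C8 stands at 27% of its change in bond order at the transition state of the bromo member, and C2-C8 stands at 30% of its change in bond order at the transition state of the methyl member.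

Now the other new bond, the one between C7 and O6. The calculation sets it out in rising order of the length of C7-O6 at the transition state: the methyl member, 1.69 Å, and the bromo member, 1.71 Å, and the chloro member, 1.71 Å, about the same; the fluoro member, 1.76 Å. On the bond-order side, in rising order of the share of its change in bond order that C7-O6 has made at the transition state: the fluoro member, 38%; the chloro member, 45%, and the bromo member, 47%, and the methyl member, 49%, about the same.

We step back now from the saddle point to the two sides of the reaction, the separate molecules on the left and the ring on the right. Next on the board goes the energy of the whole step, and the calculation has it in rising order of the reaction energy in electronic energy between the separate, relaxed molecules of the two sides at ωB97M-V/def2-TZVP//B3LYP-D3(BJ)/def2-SVP in the gas phase: the fluoro member, -46.5 kcal/mol; the chloro member, -38.6 kcal/mol, and the bromo member, -38.2 kcal/mol, about the same; the methyl member, -36.0 kcal/mol.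

Does the reaction energy go along with the barrier here?

Among the four members, in every pair that differs in both, the lower barrier in electronic energy above the separated molecules at ωB97M-V/def2-TZVP//B3LYP-D3(BJ)/def2-SVP in the gas phase goes with the lower reaction energy between the separate, relaxed molecules of the two sides.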